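`C[C:8]#[N+:5][C-:3](C)[C:2](C)=[O:4]>>C[c:8]1[n:5][c:3](C)[c:2](C)[o:4]1`

`COC(=O)C[C-:3]([N+:5]#[C:8]C)[C:2](C)=[O:4]>>COC(=O)C[c:3]1[n:5][c:8](C)[o:4][c:2]1C`

The pair shown is made of two reactions of a single class: each time, from left to right as drawn, a ring closure of a C-acyl nitrile ylide to an oxazole.

One group separates the two: on C3 the methyl member carries a methyl group, and the (methoxycarbonyl)methyl member carries a (methoxycarbonyl)methyl group, a methylene joined to C3 that bears the ester. On the left-hand side of each reaction stands an open chain: C8 is triple-bonded to N5, which bears the plus charge; N5 is joined to C3, which bears the minus charge; C3 is joined to C2, and C2 is double-bonded to O4. On the right-hand side stands an oxazole, a neutral five-membered ring of O4, C8, N5, C3 and C2. Each right-hand side is an isomer of its left-hand side. For both members the new bond is C8-O4, and it closes that ring. C2-O4 drops to a single bond. C3-C2 rises to a double bond. C8-N5, triple on the left, is drawn as a ring bond of the oxazole on the right. Both formal charges are gone. On both sides the changed group stands on C3, an atom of the C3-C2 bond. The ester group sits one carbon away from C3, on the methylene.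

Right-hand side less left-hand side, taken between the reactant and the product, each at its lowest located minimum: that is either member's reaction energy; reaction energies are ranked with their signs, the more negative being the lower, and not ranked at 1.0 kcal/mol or less apart; neither the kind of energy nor the medium changes: each number is an electronic reaction energy in the gas phase; the same structures, those optimised at B3LYP-D3(BJ)/def2-SVP, are used at both levels.

The methyl member's reaction energy at M06-2X/def2-TZVP amounts to -50.8 kcal/mol, the (methoxycarbonyl)methyl member's to -47.1 kcal/mol: the methyl member is lower in reaction energy by 3.7 kcal/mol.

At ωB97M-V/def2-TZVP the methyl member shows a reaction energy of -52.3 kcal/mol, the (methoxycarbonyl)methyl member one of -48.8 kcal/mol, so that the methyl member lies 3.5 kcal/mol lower.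

The (methoxycarbonyl)methyl member's reaction energy less the methyl member's equals the energy of an exchange on paper, in which the (methoxycarbonyl)methyl member's reaction runs forwards and the methyl member's backwards.

On going from M06-2X/def2-TZVP to ωB97M-V/def2-TZVP the reaction energy of the methyl member shifts by -1.5 kcal/mol, the one of the (methoxycarbonyl)methyl member by -1.7 kcal/mol; that takes the difference from +3.7 kcal/mol to +3.5 kcal/mol: a change of 0.2 kcal/mol.

For this class the count runs over 40 pairs, which draw on 41 reactions: by size, reaction energies shift by 1.4 kcal/mol in the median and differences change by 0.4 kcal/mol; eight in ten differences change by no more than 1.1 kcal/mol; for the 27 pairs that can be ranked at M06-2X/def2-TZVP, the ranking at ωB97M-V/def2-TZVP is the same in 25, reversed in none and too close to call in 2; this pair was itself counted for the class.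

If a pair is a new one of this class, the difference at ωB97M-V/def2-TZVP can be put equal to the one at M06-2X/def2-TZVP, a rule that is off by 1.1 kcal/mol or less eight times out of ten; the lower member stays the lower in 25 of 27 pairs that can be ranked; a difference changes by 0.4 kcal/mol in the median, a reaction energy on its own shifts by 1.4 kcal/mol: at least twice as much; agreement between the two settings is counted; the accuracy of either level is a separate matter.

Carried over unchanged, this pair's difference would be off by 0.2 kcal/mol, within the 1.1 kcal/mol allowed; and the methyl member keeps the lower reaction energy from M06-2X/def2-TZVP to ωB97M-V/def2-TZVP.

How often such an estimate holds was counted on some computed cases of the class; for further cases it may hold less often.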